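`[Rh+2:5]<-1<-2<-3<-4(<-[c]5(C)[c]4(C)[c]1([c-]3(C)[c]25C)C)([O:6]C(=[O:4])C)<-[n:1]1c(-c2[cH:3][nH]nc2)cc(C(O)=O)c2c1n(Cc1ccncc1)nc2`

Rh5 keeps the ring of methylated carbons, N1 and O6 from start to end. The action lies at C3 of the pendant pyrazole.

`[Rh+2:5]<-1<-2<-3<-4(<-[c]5(C)[c]4(C)[c]1([c-]3(C)[c]25C)C)([O:6]C(=[O:4])C)<-[n:1]1c(-c2[cH:3][nH]nc2)cc(C(O)=O)c2c1n(Cc1ccncc1)nc2>>[Rh+2:5]<-1<-2<-3<-4<-5(<-[O:6]=C([OH:4])C)([c:3]6[nH]ncc6-c6cc(C(=O)O)c7c(n(nc7)Cc7ccncc7)[n:1]56)<-[c]5([c-]4([c]1([c]3(C)[c]52C)C)C)C`

The step is a carbon-hydrogen cleavage at rhodium in which a bound carboxylate takes the hydrogen. As drawn, Rh5-C3 and H3-O4 form, and C3-H3 breaks. Behind energies and structures stands OrbMol v2 (a neural network potential). What sits on the metal? The ligands of Rh5 at the start include pentamethylcyclopentadienyl and acetate. N1 belongs to the fused ring system, and I see the pyrazole on the carbon beside it. O4 is the free oxygen of the acetate. The new Rh5-C3 bond closes a ring through N1 and the pyrazole. The whole carries a single positive charge overall, and no counterion was included. The forecaster saw the drawing, the type of step and a note on the start, and no number.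

The forecaster read an electron-rich ring, a one-point acetate and the fused nitrogen on the metal, with the pyrazole able to bring C3 in and close a metallacycle with little strain. It took O4 as the internal base and saw no costly chelate opening to pay. It judged the positive metal electrophilic and the pyrazole carbon fairly acidic, and pictured a concerted, early-to-middle transfer. Against this it weighed the crowded ring, the bulky framework near N1 and a possible hydrogen bond from pyrazole to acetate lost along the path, and settled on a moderate barrier. For the product it traded the metal-oxygen and carbon-hydrogen bonds for a strong metal-azolyl bond and a weakly held neutral acid, and called the step nearly thermoneutral, perhaps slightly uphill.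

Now the calculation. OrbMol v2 approximates ωB97M-V/def2-TZVPD; a small network trained at that level on like steps corrected the electronic energies. I take the energies first. The scale is gas-phase electronic energy, from the starting minimum. It gives a 6.1 kcal/mol barrier. The barrier is that of one starting conformer. On the barrier the forecaster offered 18.0 kcal/mol, which is 11.9 kcal/mol too high. Opening the carboxylate chelate comes before this step and is not in the barrier. The end lies 10.3 kcal/mol below the start. For end minus start the guess stood at 2.0 kcal/mol, 12.3 kcal/mol too high. The end then faces a barrier that comes to 16.4 kcal/mol for the way back. Zero-point energy is left out of the electronic energies, while a hydrogen moves in this step. The earlier and later steps of the cycle were left out. At the outset Rh5-N1 is 2.15 Å, at the top 2.19 Å, at the finish 2.20 Å.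

Now I follow the atoms. At the outset C3-H3 is 1.08 Å, at the top 1.31 Å. For C3-H3 at the transition state the forecast stood at 1.33 Å, 0.02 Å too long. At the top H3-O4 is 1.30 Å, at the finish 0.98 Å. The angle C3-H3-O4 measures 173° at the top. At the top Rh5-O6 comes to 2.10 Å; it is 2.05 Å at the outset and 2.17 Å at the finish. At the top the angle N1-Rh5-C3 is 76°, at the finish 77°. Last, I check the new metal bond. Rh5-C3 runs from 2.69 Å through 2.27 Å at the top to 2.01 Å. The guess of 2.22 Å for Rh5-C3 at the saddle point turned out 0.05 Å too short.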